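`[H]/N=[C:4](/[C:2]#[N:8])[O:9][CH:1]=O`

Notes to self, formate ester fragmentation. The ring where everything happens at the saddle point has six atoms: H1, C1, O9, C4, C2, N8. Going round it in the reactant `[H]/N=[C:4](/[C:2]#[N:8])[O:9][CH:1]=O`: H1 sits on the formyl carbon C1, C1 is bonded to the ester oxygen O9, O9 to the imine carbon C4, C4 carries the cyano carbon C2, and C2 ends in the nitrile nitrogen N8. The ring closes when H1 reaches N8.

Reading the drawn structures through to the products `N=[C:4]=[C:2]=[NH:8]` and `O=[C:1]=[O:9]`: C1-H1 breaks, N8-H1 forms, C4-O9 breaks. O9-C1 rises to a double bond, which leaves carbon dioxide. C4-C2 rises to a double bond, and C2-N8 goes from a triple bond to a double bond. Three bonds made or broken, three that change order, all inside the same ring of reacting atoms.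

The saddle point and the minima on both sides of it were optimised at B3LYP-D3(BJ)/def2-SVP in the gas phase; the other levels are single points on those geometries. Questions to carry forward: how high is the barrier for this step at the level of the geometries? What does it come to with the dispersion term left out? What does ωB97M-V/def2-TZVP make of it? And how does the energy of the product side stand against the reactant side at each level?

Convention before any energy: what follows is electronic energy at B3LYP-D3(BJ)/def2-SVP in the gas phase wherever nothing else is named, with each barrier counted from the minimum at the reactant end of the path.

Barriers. The calculation gives the following: on the geometries optimised at B3LYP-D3(BJ)/def2-SVP, the saddle point's and those of the minima on both sides, the barrier in electronic energy above the minimum at the reactant end of the path in the gas phase comes to 58.5 kcal/mol at B3LYP-D3(BJ)/def2-SVP, 59.0 kcal/mol at B3LYP/def2-SVP and 69.8 kcal/mol at ωB97M-V/def2-TZVP.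

Reaction energies, same order of levels. For the geometries' own level the calculation gives a reaction energy in electronic energy between the minima at the two ends of the path at B3LYP-D3(BJ)/def2-SVP in the gas phase that comes to 14.4 kcal/mol. Next comes a reaction energy in electronic energy between the minima at the two ends of the path at B3LYP/def2-SVP//B3LYP-D3(BJ)/def2-SVP in the gas phase that comes to 14.1 kcal/mol. The third value is a reaction energy in electronic energy between the minima at the two ends of the path at ωB97M-V/def2-TZVP//B3LYP-D3(BJ)/def2-SVP in the gas phase that comes to 18.6 kcal/mol.

Now the shifts of the barrier. On the dispersion term, the calculation says that at B3LYP-D3(BJ)/def2-SVP, in electronic energy, the D3(BJ) dispersion term moves the barrier, counted from the minimum at the reactant end of the path, by 0.5 kcal/mol, which counts as about the same. For the other level, set against B3LYP-D3(BJ)/def2-SVP, ωB97M-V/def2-TZVP//B3LYP-D3(BJ)/def2-SVP raises the barrier, counted from the minimum at the reactant end of the path, by 11.3 kcal/mol, both in electronic energy in the gas phase.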